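How high is the barrier when one ring swings past its neighbour? Begin at the drawing, where the answer starts. Take compound P, `[c:11]1([n:10]nc([n:9]1-[c:5]1ccccc1)-c1ccccc1)-[c:2]1[c:6](-[c:8]2[cH:7]ccc(OCC(=O)O)[cH:4]2)[o:3]c[n:1]1`. Its moving bond, C2-C11, joins a five-membered ring holding N1 and O3 to a five-membered ring holding N9, N10 and a third nitrogen. Further out, C8 belongs to a benzene ring that carries an acetic acid chain through an ether oxygen. Now take compound Q, `[c:16]1([n:18]c2ccc(-c3cscc3)nn2[c:17]1-c1cccc(-c2c(cccc2)O)c1)-[c:13]1[c:14](ccc[cH:15]1)[O:12]C`. Its moving bond, C13-C16, joins a benzene ring to the five-membered half of a fused ring system, and that system holds N18 and a bridgehead nitrogen and carries a thiophene ring on its six-membered half. In each the step is a biaryl-type turn through the plane. That is what the two share: an aromatic ring at each end of a single bond, with a five-membered ring at C11 and at C16. The difference at the moving bond is ring size: compound P has five-membered rings at both ends, and compound Q has a six-membered ring at C13. Behind coordinates and energies stands OrbMol v2 (a neural network potential).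

What sits beside the axis of compound P? Of the four atoms beside the axis of compound P, N9 bears an aryl ring, N10 is bare, C6 bears an aryl ring and N1 is bare. Two labels help you here: H4 sits on a carbon beside C8, in the ring attached to C6, and C5 is the ring atom bonded to N9. At the saddle point C6 of compound P faces N10 and N1 faces N9. The angle between the two ring planes of compound P is about 70° before the turn, 6° in the transition structure and about 50° after the turn. The torsion angle C6-C2-C11-N9 of compound P measures 174° at the saddle. At the transition state, where C6 of compound P meets N10, H4···N10 is down to 2.15 Å. At the saddle point, where N1 of compound P meets N9, N1···C5 is down to 2.90 Å. C2-C11 of compound P keeps the value 1.46 Å from start to end. At the transition state the angle C2-C11-N9 of compound P comes to 125°; it is 122° before the turn and 123° after the turn. A turn about C8-C6 of compound P comes with the motion. The zero is the starting minimum, in gas-phase electronic energy. The climb gives a 3.8 kcal/mol barrier for compound P. One starting conformer of each molecule was followed. The second minimum of compound P sits 1.0 kcal/mol above the first, with a return barrier of compound P of 2.8 kcal/mol. The potential approximates ωB97M-V in def2-TZVPD.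

And what flanks the moving bond in compound Q? Next to the axis of compound Q, C15 bears a hydrogen, C14 bears a methoxy group, N18 is bare and C17 bears an aryl ring. In the flat form of compound Q C14 lines up with N18, and C15 with C17. The twist of one ring against the other of compound Q goes from about 45° before the turn to 9° at the saddle point and to about 60° after the turn. Label O12 is the oxygen of the methoxy group. On the edge where C14 of compound Q faces N18, the closest contact at the saddle point is O12···N18 at 2.64 Å. Here the calculation yields a barrier of 8.8 kcal/mol for compound Q. Each molecule has a single located saddle point here, and more may exist. The end of compound Q lies 2.7 kcal/mol above the start. Which barrier stands higher, then? Compound Q has the higher barrier, 5.0 kcal/mol above that of compound P. Now hold the two drawings side by side once again. These are different molecules, so a gap in barrier need not come from the axis alone.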